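In `[CH:1]#[N+:6][CH2-:8].COC[C:3]#[C:5]C>>COC[C:3]1=[C:5](C)[CH:1]=[N:6][CH2:8]1` the bonds to be made are C1-C5 and C8-C3. As drawn, from left to right, this step is a 1,3-dipolar cycloaddition of a nitrile ylide to an alkyne.

What does the ylide bring? In `[CH:1]#[N+:6][CH2-:8]`, C1 carries one hydrogen and is triple-bonded to N6, which bears the formal positive charge. N6 is also joined to C8, a methylene carbon with the formal negative charge.

What does the alkyne bring? In `C[C:5]#[C:3]COC`, C3 and C5 are the two alkyne carbons, joined by a triple bond. C3 bears a methoxymethyl group and C5 a methyl group.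

What is new in the product? `COC[C:3]1=[C:5](C)[CH:1]=[N:6][CH2:8]1` has a five-membered ring, closed by C1-C5 and C8-C3, and carries no formal charge. In it C5-C3 drops to a double bond, and C1, still bearing its hydrogen, is double-bonded to N6.

Gas phase, electronic energies, barriers from the complex of the two partners; the geometries come from B3LYP-D3(BJ)/def2-SVP. Between B3LYP-D3(BJ)/def2-SVP and B3LYP-D3(BJ)/def2-TZVP this step's barrier moves by +0.4 kcal/mol: from 12.4 kcal/mol to 12.8 kcal/mol. That move has a median of +0.4 kcal/mol in its class (42 steps computed alike) and runs from -0.2 kcal/mol to +0.6 kcal/mol in eight of ten: this step lies inside that span. In the median the class hardly moves, by +0.4 kcal/mol: what matters is the allowance; for a next step computed alike expect the barrier at B3LYP-D3(BJ)/def2-TZVP within 0.6 kcal/mol of its barrier at B3LYP-D3(BJ)/def2-SVP plus the class's median: of the steps counted, eight of ten or more bear that out. If nothing is added, this step's barrier at B3LYP-D3(BJ)/def2-SVP is 0.4 kcal/mol off the one at B3LYP-D3(BJ)/def2-TZVP; adding the median gives 12.8 kcal/mol and leaves 0.0 kcal/mol: within the allowance. The 42 steps counted include this step.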